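First the drawings. I have two partners for one ring: the allyl nitrone `C=CC[N+](=C)[O-]` and the phenyl nitrone `C=[N+]([O-])c1ccccc1`, each meeting the cyclopropene `CC1=CC1`. The step for the allyl member is `C=CC[N+:2](=[CH2:5])[O-:3].C[C:1]1=[CH:4]C1>>C=CC[N:2]1[CH2:5][C@:1]2(C)C[C@@H:4]2[O:3]1`. C1 bears the methyl group. C4 bears a hydrogen. C5 is the methylene end of the nitrone, and O3 is its oxygen. Two bonds form: C5-C1 and O3-C4. The one change is the group on N2. N2 gains no new bond. It stands between C5 and O3, so the group sits right next to both atoms that do.

What should that group do? The forecaster reasoned that allyl would behave as a plain alkyl group and leave the dipole reactive. It expected the phenyl ring to conjugate with the nitrone and stabilise the starting molecule. It reasoned that part of this stabilisation would be lost on the way to the transition state. The forecaster also expected the phenyl ring to make the dipole less nucleophilic. It thought that dispersion contact with the ring would recover some of the difference. The forecaster concluded that the allyl member would have the lower barrier, and it guessed a gap between the two. The level is ωB97M-V/def2-TZVP//B3LYP-D3(BJ)/def2-SVP in the gas phase and the energies are given in electronic energy, unless something else is named; a barrier is counted from the separated molecules. The blind forecast that the allyl member would have the lower barrier does not hold: the barrier in electronic energy above the separated molecules at ωB97M-V/def2-TZVP//B3LYP-D3(BJ)/def2-SVP in the gas phase for the phenyl member, 5.6 kcal/mol, is lower than that for the allyl member, 9.0 kcal/mol. On the gap itself, the blind forecast of 1.5 kcal/mol for the gap by which the allyl member would lie below the other, both barriers taken in electronic energy above the separated molecules at ωB97M-V/def2-TZVP//B3LYP-D3(BJ)/def2-SVP in the gas phase, came out 4.9 kcal/mol too large.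

I fix the difference and go on: the barrier in electronic energy above the separated molecules at ωB97M-V/def2-TZVP//B3LYP-D3(BJ)/def2-SVP in the gas phase of the allyl member lies 3.4 kcal/mol above that of the phenyl member.

Now the transition states, bond by bond. C5 is a neighbour of N2, so I take the bond it makes. In the optimised structures, C5-C1 at the transition state of the phenyl member, 2.32 Å, is longer than that bond at the transition state of the allyl member, 2.24 Å. O3 is the other neighbour of N2. For its bond to C4, O3-C4 at the transition state of the allyl member, 2.21 Å, is shorter than that bond at the transition state of the phenyl member, 2.29 Å.

How far have the two bonds come? By bond order is meant the Wiberg bond order in the IAO basis, at B3LYP-D3(BJ)/def2-SVP. On that measure, the mean share of their change in bond order that the two forming bonds have made at the transition state of the allyl member, 30%, is larger than that at the transition state of the phenyl member, 24%. How evenly do they change? At the transition state of the phenyl member, C5-C1 and O3-C4 are about equally far along, and at the transition state of the allyl member, C5-C1 and O3-C4 are about equally far along. The calculation adds that the synchronicity at the transition state of the phenyl member, 0.93, and that at the transition state of the allyl member, 0.93, are about the same. Placing each saddle point on its path, the transition state is early in both members.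

Where does the step end? The drawn product `C=CC[N:2]1[CH2:5][C@:1]2(C)C[C@@H:4]2[O:3]1` holds a five-membered ring of N2, C5, C1, C4 and O3, fused to the three-membered ring. For the two products, the reaction energy in electronic energy between the separate, relaxed molecules of the two sides at ωB97M-V/def2-TZVP//B3LYP-D3(BJ)/def2-SVP in the gas phase for the phenyl member, -60.5 kcal/mol, is lower than that for the allyl member, -56.6 kcal/mol. One more pair of barriers: the barrier in electronic energy above the separated molecules at B3LYP-D3(BJ)/def2-SVP in the gas phase for the allyl member, 4.2 kcal/mol, is higher than that for the phenyl member, 0.3 kcal/mol.

Does the O3-C4 distance at the transition state go along with the barrier here?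

In this pair the lower barrier in electronic energy above the separated molecules at ωB97M-V/def2-TZVP//B3LYP-D3(BJ)/def2-SVP in the gas phase goes with the longer O3-C4 distance at the transition state.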